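Here are two reactions as drawn, `OC[CH2:11][O:14][CH2:12][CH3:8]>>[CH2:8]=[CH2:12].[H][H].OC[CH:11]=[O:14]` and `C1OC[C:13]12[O:6][CH2:10]2>>C1OC[CH:13]1[O+:6]=[CH-:10]`. Do their two barriers keep their order, and their distance from each other, on the way from electronic energy to free energy?

Start with the first reaction. The starting material `OC[CH2:11][O:14][CH2:12][CH3:8]` is ethoxyethanol, an open chain with one ether oxygen, O14, in the middle. On one side of O14 hangs an ethyl group, made of the methylene C12 and the methyl carbon C8, and H8 is one of the hydrogens on C8. On the other side stands the methylene C11, which bears H11 and carries on to another methylene with a free hydroxyl group. Three bonds are marked to go. C8-H8 breaks, C12-O14 breaks and C11-H11 breaks. H8-H11 forms, and that is the one new bond. C8-C12 rises to a double bond, and O14-C11 rises to a double bond. At the saddle point the reacting atoms form a ring of six atoms: H8, C8, C12, O14, C11 and H11. What comes out is ethene `[CH2:8]=[CH2:12]`, dihydrogen `[H][H]` and hydroxyacetaldehyde `OC[CH:11]=[O:14]`. The hydroxyl group and its methylene go through untouched. New at the end are a carbon-carbon double bond, an aldehyde carbonyl group and a molecule of hydrogen. The ether link is gone.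

Now the second reaction. The starting material `C1OC[C:13]12[O:6][CH2:10]2` is a spiro compound. A four-membered ring with one oxygen, an oxetane, and a three-membered ring with one oxygen, an epoxide, share one carbon, C13. The epoxide is made of C13, O6 and C10, and C10 is a methylene that bears H10. C10-C13 breaks, and that opens the epoxide ring. C10-H10 breaks and C13-H10 forms: the hydrogen moves from one carbon to its neighbour. C10-O6 rises to a double bond. At the saddle point three of the four named atoms form a ring, and a bond that changes lies outside it. The product `C1OC[CH:13]1[O+:6]=[CH-:10]` keeps the oxetane whole. C13 now bears the former H10 and stays bonded to O6. O6 is drawn with a positive formal charge and C10, with a single hydrogen remaining, with a negative one.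

Set the two drawings next to each other. Both reactions start from one neutral molecule built of carbon, hydrogen and oxygen. In both, a hydrogen leaves a carbon that sits next to an ether oxygen, and that same carbon ends with a double bond to the oxygen. The differences are plain too. One starting material is an open chain with a hydroxyl group, the other is two rings joined at one carbon, with two ether oxygens and no hydroxyl group. In one case the hydrogen pairs up with another hydrogen and departs; in the other it stays on the carbon skeleton. One set of products is drawn free of formal charges; the other product carries a plus and a minus on neighbouring atoms. Counting molecules and hydrogens, the first reaction's one reactant molecule ends as three molecules, the second reaction's stays one; in both a hydrogen is among the atoms whose bonds form or break.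

All barriers here stand at ωB97M-V/def2-TZVP on geometries from B3LYP-D3(BJ)/def2-SVP in the gas phase; each barrier is counted from the minimum at the reactant end of the path. The frequencies at B3LYP-D3(BJ)/def2-SVP give the zero-point and thermal terms; the temperature is 298.15 K. For the first reaction, in kcal/mol: 80.7 in electronic energy, 73.3 with zero-point energy, 73.4 as an enthalpy, 73.0 as a free energy (harmonic, 1 atm), 73.1 as a free energy (low modes after Grimme, 1 M). The second reaction's barrier in kcal/mol: electronic energy 79.4; with zero-point energy 76.2; enthalpy 76.2; free energy (harmonic, 1 atm) 76.1; free energy (low modes after Grimme, 1 M) 76.1.

What does the zero-point term do to each reaction? Zero-point energy shifts the first reaction's barrier by -7.4 kcal/mol and the second reaction's by -3.2 kcal/mol; 4.2 kcal/mol lies between the two steps, and the lower one is the first reaction's. And the step from enthalpy to free energy? In the calculation, from enthalpy to free energy (harmonic, 1 atm) the first reaction's barrier shifts by -0.4 kcal/mol and the second's by -0.1 kcal/mol: the two steps are about the same. How do the two zero-point steps sit among other computed reactions of their own sort? Among the 1,588 computed reactions in which one molecule ends as more the zero-point step has a median of -4.2 kcal/mol and its first and last tenth at -6.1 kcal/mol and -2.3 kcal/mol: the first reaction's, -7.4 kcal/mol, lies below the first. The second reaction's zero-point step, -3.2 kcal/mol, lies between the first and the last tenth of the 5,363 computed reactions in which one molecule stays one: median -2.2 kcal/mol, first and last tenth -3.9 kcal/mol and -0.9 kcal/mol. What does the change of standard state bring? From 1 atm to 1 M neither free-energy barrier moves: in each reaction one species becomes one saddle point. That leads back to the opening question. The calculation finds that in electronic energy the first reaction's barrier is the higher by 1.3 kcal/mol; in free energy (low modes after Grimme, 1 M) the second reaction's is, by 3.0 kcal/mol: the order has turned round. And how often does the zero-point step fall this way in pairs of this kind? As in 73 of 100 pairs of this kind, the reaction whose molecule ends as more has the lower zero-point step.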